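`O=C1CC[N+:6](=[CH2:1])[N-:3]1.CCOC[C:4]#[CH:7]`

Exam question: which bonds does this step make, and how does its computed result stand among the steps of its class?

At N3 of `O=C1CC[N+:6](=[CH2:1])[N-:3]1` sits the ring carbonyl group, and N6 carries a ring methylene group and the exocyclic methylene end C1; in `CCOC[C:4]#[CH:7]`, C4 bears the ethoxymethyl group and C7 is the terminal alkyne carbon with one hydrogen. The product is `CCOC[C:4]1=[CH:7][N:3]2C(=O)CC[N:6]2[CH2:1]1`. As drawn, from left to right, this step is a 1,3-dipolar cycloaddition of an azomethine imine to an alkyne. The azomethine imine is a five-membered ring made up of two nitrogens, a carbonyl carbon and two methylene groups. Its nitrogens N3 and N6 are neighbours, with the formal positive charge on N6 and the formal negative charge on N3. The alkyne is an ether: the oxygen stands one carbon away from C4, and an ethyl group sits on its far side. On the product side, C1-C4 is a new bond, and N3-C7 is a new bond. C1-N6, a double bond in the azomethine imine, drops to a single bond. C4-C7, a triple bond in the alkyne, is a double bond in the product. Neither formal charge remains. The product has two five-membered rings that share both nitrogens.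

Both levels are run on one set of geometries, from B3LYP-D3(BJ)/def2-SVP; by reaction energy is meant the difference between the separate, relaxed molecules of the two sides; all energies are electronic energies in the gas phase. From B3LYP-D3(BJ)/def2-SVP to B3LYP-D3(BJ)/def2-TZVP this step's reaction energy goes from -63.1 kcal/mol to -53.6 kcal/mol: a shift of +9.5 kcal/mol. Within the class, over 448 counted steps, the shift has a median of +9.2 kcal/mol, eight of ten from +8.2 kcal/mol to +10.2 kcal/mol; this step, not one of those counted, lies inside that span. On a further step of the class, its reaction energy at B3LYP-D3(BJ)/def2-SVP plus 9.2 kcal/mol stands for the one at B3LYP-D3(BJ)/def2-TZVP, give or take 1.0 kcal/mol, as far as that span reaches from the median; such a margin covers the move from one level to the other and says nothing of the error left at the second. For this step the rule yields -63.1 kcal/mol plus 9.2 kcal/mol, that is -53.9 kcal/mol; the calculation at B3LYP-D3(BJ)/def2-TZVP has -53.6 kcal/mol, a gap of 0.3 kcal/mol, inside the margin; if the 9.2 kcal/mol is left out, the gap comes to 9.5 kcal/mol.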